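Question: for the rearrangement `Cc1c[c:8]([O:4][CH2:9][CH:2]=[CH2:1])[cH:3][cH:7][cH:6]1>>CC1=C[C:8](=[O:4])[C@H:3]([CH2:1][CH:2]=[CH2:9])[CH:7]=[CH:6]1`, passing through a boat-shaped ring of six reacting atoms, where along the path do the bonds change, where does the transition state lie, and how high is the barrier?

The reactant `[CH2:1]=[CH:2][CH2:9][O:4][c:8]1[cH:3][cH:7][cH:6]c(C)c1` is a benzene ring that carries an allyloxy group on C8 and a methyl group two ring positions away. The oxygen O4 is joined to the methylene carbon C9, which is followed by C2 and the terminal methylene carbon C1. C3 is the ring carbon next to C8 and bears a hydrogen; the methyl group stands on the ring carbon opposite C3 and on none of the reacting atoms. Two bonds change as drawn. C3-C1 forms, and O4-C9 breaks. Around them the drawn double bonds shift: C8-O4 rises to a double bond and makes a carbonyl group, C9-C2 rises to a double bond, and C2-C1 drops to a single bond. The product `[CH2:9]=[CH:2][CH2:1][C@@H:3]1[CH:7]=[CH:6]C(C)=C[C:8]1=[O:4]` is a cyclohexadienone with the allyl group on C3, now a stereocentre.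

From the structures one would expect a high barrier, since the benzene ring would have to give up its cyclic conjugation in this step. The forecaster reasoned that the methyl group should leave the energetics almost untouched. The forecaster argued that the boat shape would cost extra energy compared with a chair. On the sequence, the forecaster pictured the carbon-oxygen bond as already stretched and weak at the saddle point while the new carbon-carbon bond would still be long. The forecaster judged that the product would be less stable than the reactant, so that the transition state should lie toward the product side. The forecaster expected a single saddle point with no hidden intermediate.

Two conventions are needed for the walk along the path. For energies, unless something else is named, an energy here is an electronic energy at B3LYP-D3(BJ)/def2-SVP in the gas phase, and a barrier is counted from the minimum at the reactant end of the path. For bonds, by bond order is meant the Wiberg bond order in the IAO basis.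

The place to look on the way up is the ether linkage and the gap between the ring carbon and the allyl terminus: at 25% of the stretch of the path in which the bonds change the electronic energy at B3LYP-D3(BJ)/def2-SVP in the gas phase is 30.3 kcal/mol above the minimum at the reactant end of the path, with C3-C1 at 2.54 Å (bond order 0.10), O4-C9 at 1.85 Å (0.61). Where does the summit stand? The calculation gives that the transition state lies at 51% of the stretch of the path in which the bonds change. There, at the transition state, C3-C1 is less advanced than O4-C9. On the position of the summit, the blind forecast that the transition state would be late does not hold: judged by how far the bond changes have come, the transition state is central.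

Beyond the summit the thing to watch is the new carbon-carbon contact and what remains of the ether bond: at 76% of the stretch of the path in which the bonds change the electronic energy at B3LYP-D3(BJ)/def2-SVP in the gas phase is 31.3 kcal/mol above the minimum at the reactant end of the path, with C3-C1 at 1.94 Å (bond order 0.68), O4-C9 at 2.41 Å (0.07).

Do the two bonds change as one? The calculation gives that O4-C9 is half changed at 35% of the stretch of the path in which the bonds change, while C3-C1 is half changed at 62% of that stretch. On the sequence, the blind forecast that O4-C9 would change before C3-C1 along the path holds: along the path O4-C9 changes before C3-C1. On the shape of the profile, the forecast that the path would run in one stage holds: the path runs in one stage.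

How high is the climb? The calculation gives a barrier of 37.1 kcal/mol in electronic energy above the minimum at the reactant end of the path at B3LYP-D3(BJ)/def2-SVP in the gas phase. On the same geometries the second method gives a barrier of 44.1 kcal/mol in electronic energy above the minimum at the reactant end of the path at ωB97M-V/def2-TZVP//B3LYP-D3(BJ)/def2-SVP in the gas phase. As for the height, the blind forecast of 44.0 kcal/mol for the barrier in electronic energy above the minimum at the reactant end of the path at B3LYP-D3(BJ)/def2-SVP in the gas phase came out 6.9 kcal/mol too high.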